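Student: In `C[BH-:3](C)[N+:2](C(F)(F)F)=[C:9](C)C>>C[B:3](C)[N:2](C(F)(F)F)[CH:9](C)C`, what changes at the reacting atoms, and how high is the barrier of this step?

Tutor: Take it atom by atom, beginning with what sits on the reacting atoms. On the left, in `C[BH-:3](C)[N+:2](=[C:9](C)C)C(F)(F)F`, B3 carries two methyl groups and H3 beside its bond to N2. N2 carries a trifluoromethyl group, and C9, doubly bonded to N2, carries two methyl groups. The step drawn here, read from left to right, is a hydride shift from boron to carbon in the Lewis adduct of a borane and an imine. The step starts from the Lewis adduct of the borane and the imine, and the B-N bond stays; the saddle point and the path are computed here for that adduct alone, in the gas phase.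

The drawing of the reactant places a formal minus charge on B3 and a formal plus charge on N2, and the molecule as a whole is neutral. H3 passes from B3 to C9: C9-H3 forms and B3-H3 breaks. C9-N2 drops to a single bond. On the right, in `C[B:3](C)[N:2]([CH:9](C)C)C(F)(F)F`, B3 has three neighbours, two methyl carbons and N2, and the formal charges are gone from B3 and N2. N2 has three neighbours as well: B3, C9 and the carbon of the trifluoromethyl group. C9 has four neighbours, two methyl carbons, N2 and the former H3, and it is the central carbon of an isopropyl group on N2.

A barrier is counted from the reactant at its lowest located minimum; the geometries are those optimised in the gas phase, and a solvent model enters by single-point energies on them; one level serves throughout, B3LYP-D3(BJ)/def2-SVP, and the energies are electronic. This step's barrier is 14.4 kcal/mol in the gas phase and 16.3 kcal/mol in a conductor-like polarizable continuum model of acetonitrile: the change of medium shifts the barrier by +1.9 kcal/mol. With 108 steps of this class counted, eight of ten shifts lie from +1.9 kcal/mol to +3.3 kcal/mol, around a median of +2.7 kcal/mol; this step is one of the counted; it lies at the lower edge of that span. Should a further step of the class come up, the estimate of the barrier in the conductor-like model of acetonitrile is the value in the gas phase plus 2.7 kcal/mol; the margin on that is 0.8 kcal/mol, the farthest that the span runs from its median; no error of a continuum model is in that margin, only the spread of the shift. Carried out on this step, the rule gives 14.4 kcal/mol plus 2.7 kcal/mol, that is 17.1 kcal/mol; the calculation in the conductor-like model of acetonitrile gives 16.3 kcal/mol, a distance of 0.8 kcal/mol, inside the margin; without the 2.7 kcal/mol of the rule the gap is 1.9 kcal/mol.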